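A: On seeing `C[c:8]1[n:6][n:1][n:3](Cc2ccccc2)[n:5]1>>C[C:8]#[N+:5][N-:3]Cc1ccccc1.[N:6]#[N:1]`, the forecaster thought that the departing dinitrogen would be the only electronic gain of the step.

B: What is the step called?

A: The step drawn here, read from left to right, is a loss of dinitrogen from a 2,5-disubstituted tetrazole to a nitrile imine.

B: Read the drawing with me. Which atoms are involved?

A: The ring has five atoms: C8, N6, N1, N3 and N5. A methyl group sits on C8 and a benzyl group on N3. C8-N6 and N3-N1 break. N6 and N1 leave as dinitrogen, and C8, N5 and N3 stay joined as a chain.

B: From that one gain, where did the forecaster go for the height of the barrier?

A: It reasoned that the nitrile imine would be a high-energy species, so the step should be uphill overall. It argued that the ring's own stabilisation would have to be paid for as well.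

B: Did the substituents count for anything in that estimate?

A: The forecaster thought that they would matter little. It expected the methyl group on C8 to help that carbon slightly, and it expected the benzyl group on N3 to do next to nothing. The barrier was thought to come out a bit under that of the unsubstituted ring, because the methyl group would help that end.

B: What about the look of the transition state?

A: The forecaster concluded that an uphill step should have a late saddle point, closer to the separated fragments than to the ring.

B: And the two breaking bonds?

A: The forecaster expected both to be stretched well beyond their ring values. It thought that C8-N6 would be the longer one, since that bond had more conjugation to lose and its cleavage would create the triple bond at C8-N5. It reasoned that N3-N1 would be the shorter one, since the benzylated nitrogen would still partly hold the dinitrogen unit.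

B: Now the calculation. What kind of point is the saddle?

A: The structure carries a single imaginary frequency of 438i cm-1, and the path runs in one stage.

B: Start with the carbon-nitrogen bond.

A: The optimised structures have a C8-N6 distance of 1.36 Å at the reactant end of the path and a C8-N6 distance of 1.83 Å at the transition state. The forecast of 2.08 Å for C8-N6 is 0.25 Å longer than the calculated value.

B: The nitrogen-nitrogen bond?

A: For that one the calculation has an N3-N1 distance of 1.33 Å at the reactant end of the path and an N3-N1 distance of 2.12 Å at the transition state. The forecast of 1.96 Å for N3-N1 is 0.16 Å shorter than the calculated value. The guess that C8-N6 would be the longer of the two breaking bonds does not hold: N3-N1 is the longer one at the transition state.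

B: How is the motion across the saddle point shared between them?

A: C8-N6 makes up 80% of the stretching of the two breaking bonds in the imaginary mode, and N3-N1 makes up 20% of the stretching of the two breaking bonds in the imaginary mode.

B: Which measure comes next?

A: The bond orders are of Wiberg's kind, in the IAO basis and the charges are IAO charges, at B3LYP-D3(BJ)/def2-SVP. The saddle point has a bond order of 0.51 for C8-N6 at the transition state and a bond order of 0.36 for N3-N1. Beside them stand a bond order of 1.94 for C8-N5 and a bond order of 2.49 for N1-N6.

B: And the nitrogen that keeps the benzyl group?

A: N3 carries 0.14 e on N3 at the reactant end of the path and -0.19 e on N3 at the transition state.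

B: Where does all that leave the saddle point along the path?

A: C8-N6 has covered 63% of the way to its product bond order, and N3-N1 has covered 73% of the way to its product bond order. The two breaking bonds have made 68% of their change in bond order on average, with a synchronicity of 0.93 at the transition state. The blind forecast that the transition state would be late holds: the saddle point is late.

B: And the energies?

A: The level is ωB97M-V/def2-TZVP//B3LYP-D3(BJ)/def2-SVP in the gas phase and the energies are given in electronic energy with zero-point energy, unless something else is named; a barrier is counted from the reactant at its lowest located minimum. Across the step the calculation has a reaction energy of 22.8 kcal/mol in electronic energy with zero-point energy between the separate, relaxed molecules of the two sides at ωB97M-V/def2-TZVP//B3LYP-D3(BJ)/def2-SVP in the gas phase.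

B: How high is the climb to the saddle point?

A: With the saddle point and the minima on both sides kept as optimised at B3LYP-D3(BJ)/def2-SVP, the barrier in electronic energy with zero-point energy above the reactant at its lowest located minimum in the gas phase comes to 39.6 kcal/mol at B3LYP-D3(BJ)/def2-SVP, 36.2 kcal/mol at B3LYP-D3(BJ)/def2-TZVP, 45.3 kcal/mol at M06-2X/def2-TZVP, 46.9 kcal/mol at ωB97X-D/def2-TZVP and 46.2 kcal/mol at ωB97M-V/def2-TZVP. The blind forecast of 39.0 kcal/mol for the barrier in electronic energy with zero-point energy above the reactant at its lowest located minimum at ωB97M-V/def2-TZVP//B3LYP-D3(BJ)/def2-SVP in the gas phase lies 7.2 kcal/mol under the calculated value.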